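Which bonds between labelled atoms have to be made, and which broken, in `C/[CH:5]=[C:3](\C)N.[H]/[N:7]=[CH:6]\N>>C[C@H:5]1[C@@H:6](N)[NH:7][C@:3]1(C)N`? The steps classed with this one are steps that start from two molecules, taken from a public data set and computed anew; they share one pattern of bonds with it: a carbon-carbon bond forms, a carbon-nitrogen bond forms, a carbon-carbon double bond becomes a single bond and a carbon-nitrogen double bond becomes a single bond. Of a structure only the changing bonds, and which of them have an atom in common, decide on membership; 10 non-hydrogen atoms is the largest member's size.

Look at what you are given. One molecule is an alkene: C3 and C5 share the double bond, C3 carries a methyl group and an amino group, and C5 carries a methyl group and one hydrogen. The other molecule has its double bond between C6 and N7; C6 carries an amino group and one hydrogen, and N7 carries one hydrogen. What must you make? C5-C6 forms, a new bond from carbon to carbon, and C3-N7 forms, a new bond from carbon to nitrogen. What must you break? Two double bonds each give up one bond: C3-C5 drops to a single bond, and C6-N7 drops to a single bond. At the saddle point the reacting atoms form a ring of four atoms. And what do you end with? One molecule with a four-membered ring of C3, C5, C6 and N7, where N7 now bears two ring carbons and one hydrogen, and where the drawing gives a defined configuration at each of the three ring carbons.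

Barriers from the separated molecules, in electronic energy, in the gas phase, on geometries optimised at B3LYP-D3(BJ)/def2-SVP. This step's barrier is 47.1 kcal/mol at B3LYP-D3(BJ)/def2-SVP and 50.1 kcal/mol at ωB97M-V/def2-TZVP: it moves by +3.0 kcal/mol. Over 85 steps of the class, computed alike, that change has a median of +2.7 kcal/mol; its middle eight tenths run from +1.2 kcal/mol to +4.6 kcal/mol: this step lies inside that span. To estimate the barrier at ωB97M-V/def2-TZVP of a next step computed alike, take its barrier at B3LYP-D3(BJ)/def2-SVP, add the median of the class and keep 1.9 kcal/mol as allowance; eight of ten or more of the counted steps lay inside. Left as it stands, this step's 47.1 kcal/mol at B3LYP-D3(BJ)/def2-SVP lies 3.0 kcal/mol from its barrier at ωB97M-V/def2-TZVP; adding the median gives 49.8 kcal/mol and leaves 0.3 kcal/mol: within the allowance. This step is one of the 85 steps counted.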